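`O=C[C@H:8]1[N:6]([CH3:3])[CH2:7]1`

A formyl group sits on C8 and a methyl group on N6 of this aziridine, and C7 next to them is a plain ring methylene: `O=C[C@H:8]1[N:6]([CH3:3])[CH2:7]1>>O=C/[CH:8]=[N:6]\[CH2:7][CH3:3]`. The steps of one class all share one pattern of changing bonds between the same elements; in this step a carbon-carbon bond forms, a carbon-carbon bond breaks, a carbon-nitrogen bond breaks and a carbon-nitrogen single bond becomes a double bond; the members are steps that start from one molecule, taken from two public data sets and computed anew. The sorting looks at the changing bonds and at which of them share an atom, at nothing beyond in the molecule; the members hold up to 10 non-hydrogen atoms. C8, N6 and C7 close a three-membered ring, and C8 is the one stereocentre as drawn, with a single hydrogen beside the formyl group. C7 carries two hydrogens, C3 three, and N6 none. In this step the ring opens at C7-C8, which breaks. C3-N6 breaks as well, and C3-C7 forms, which moves the methyl carbon from the nitrogen onto C7. N6-C8 rises to a double bond. At the saddle point the reacting atoms form a ring of four atoms. The product `[CH3:3][CH2:7]/[N:6]=[CH:8]\C=O` is an open-chain imine: C8 now bears the formyl group and one hydrogen and is no stereocentre any more, and N6 bears an ethyl group built from C7 and C3. Counted from the minimum at the reactant end of the path: electronic energies, gas phase, geometries from B3LYP-D3(BJ)/def2-SVP throughout. The barrier of this step: 93.1 kcal/mol at B3LYP/def2-SVP; 92.9 kcal/mol at B3LYP-D3(BJ)/def2-SVP; the move, -0.2 kcal/mol. Among the 162 steps of its class computed alike the median move is -0.6 kcal/mol; between -1.7 kcal/mol and +0.2 kcal/mol lie eight of ten: this step lies inside that span. A median move of -0.6 kcal/mol is less than the scatter around it: the allowance counts for more than the median; for a next step of this class computed alike, add the class's median to its barrier at B3LYP/def2-SVP and allow 1.1 kcal/mol either way for the barrier at B3LYP-D3(BJ)/def2-SVP: it held in eight of ten or more of these steps. This step's own barriers, 93.1 kcal/mol at B3LYP/def2-SVP and 92.9 kcal/mol at B3LYP-D3(BJ)/def2-SVP, differ by 0.2 kcal/mol; with the median added the sum reads 92.5 kcal/mol and misses by 0.4 kcal/mol: within the allowance; on this step the median added makes the miss larger, not smaller. The 162 steps counted include this step.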